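`[CH2:3]=[N+:4]=[N-:7].C[C:1](C)=[CH:5]C1CCCC1>>C[C:1]1(C)[N:7]=[N:4][CH2:3][C@H:5]1C1CCCC1`

`[CH2:3]=[N+:4]=[N-:7].COC(OC)[CH:5]=[C:1](C)C>>COC(OC)[C@@H:5]1[CH2:3][N:4]=[N:7][C:1]1(C)C`

As drawn, from left to right, either reaction is a 1,3-dipolar cycloaddition of a diazo compound to an alkene.

The one change between the two structures is the group on C5: the cyclopentyl member carries a cyclopentyl ring there, joined through a ring carbon, and the dimethoxymethyl member carries a carbon with two methoxy groups and a hydrogen on it. C5 gains a bond in the reaction: the changed group sits directly on a reacting atom. Everything else is shared. One molecule in both reactions is diazomethane, a chain of three atoms: the methylene carbon C3, the central nitrogen N4 with its formal positive charge, and the end nitrogen N7 with its formal negative charge. The other molecule is an alkene whose double bond runs between C5, which has one hydrogen, and C1, which has two methyl groups. In both reactions two new bonds form: C3-C5 and N7-C1. No bond breaks as drawn: C3-N4 drops to a single bond, and C5-C1 drops to a single bond. Each product is a five-membered ring of C1, N7, N4, C3 and C5, with a double bond between N4 and N7, the two methyl groups on C1, and the changed group on C5.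

The two barriers have the same kind of zero: the separated molecules; all barriers here come from one level, B3LYP-D3(BJ)/def2-SVP, in the gas phase; which barrier is the lower is said only for gaps over 1.0 kcal/mol; both kinds of energy rest on the geometries computed at B3LYP-D3(BJ)/def2-SVP, and the harmonic frequencies are computed there too; for the free energies every molecule counts as an ideal gas at 1 atm and 298.15 K; at the saddle point the two molecules move as one: of two molecules' translation and rotation only one molecule's is left, and the free energy counts that loss where the electronic energy does not. The barriers in electronic energy are 15.2 kcal/mol for the cyclopentyl member and 13.8 kcal/mol for the dimethoxymethyl member: the two lie 1.4 kcal/mol apart, and the dimethoxymethyl member has the lower barrier. In free energy the calculation gives 30.2 kcal/mol for the cyclopentyl member and 28.0 kcal/mol for the dimethoxymethyl member; the gap is 2.2 kcal/mol, and the lower barrier is the dimethoxymethyl member's. From electronic energy to free energy the cyclopentyl member's barrier moves by +15.0 kcal/mol and the dimethoxymethyl member's by +14.2 kcal/mol; taken as the dimethoxymethyl member's barrier less the cyclopentyl member's, the gap is -1.4 kcal/mol in electronic energy and -2.2 kcal/mol in free energy, a move of 0.8 kcal/mol. Among 144 counted pairs that 164 reactions of the class form, a single barrier moves by a median of 13.8 kcal/mol, the gap of a pair by a median of 0.6 kcal/mol, signs left aside; eight of ten gaps stay within 0.9 kcal/mol; of the 120 pairs whose gap is called in electronic energy, the order in free energy is the same in 116, the reverse in none and too close to call in 4; the class's count takes in this pair too. Should a further pair of this class come up, the gap in electronic energy carries over to free energy as it is, within 0.9 kcal/mol in eight cases of ten; against a gap's 0.6 kcal/mol, a barrier's own median move is 13.8 kcal/mol: twice as much or more; how true the harmonic treatment is lies outside these numbers. This pair's own move of the gap, 0.8 kcal/mol, lies within the 0.9 kcal/mol that covers eight cases of ten; the dimethoxymethyl member has the lower barrier in electronic energy and in free energy alike: the order holds.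

How often such an estimate holds was counted on some computed cases of the class; for further cases it may hold less often.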